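Could you walk me through this step, `O=C(CCc1ccccc1)c1c(O)[c:7]c(c(c1O)[C@H]1C=C(CC[C@@H]1C(C)C)C)OC[CH:5]=[CH2:3]>>c1(c(C(CCc2ccccc2)=O)c([c:7]2[CH2:3][CH:5]COc2c1[C@H]1C=C(CC[C@@H]1C(C)C)C)O)O`, and tell me how high its barrier is?

Gladly, and we begin with the drawing. C7 is a carbon of the benzene ring and carries the unpaired electron in the reactant. One neighbour of C7 bears a hydroxyl group, and the other bears the ether oxygen of the allyl group. That oxygen is joined to a methylene group, which is joined to C5, and C5 is double-bonded to the terminal carbon C3. C3-C7 forms and C3-C5 falls to a single bond, and in the product the unpaired electron sits on C5.

The drawing shows a six-membered ring closure by an aryl radical onto an allyl group.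

The forecaster reasoned that an aryl radical should be very reactive. It reasoned that trading the alkene pi bond for a new carbon-carbon sigma bond should be strongly exothermic, so the forming bond should be long at the saddle point. The forecaster thought the addition itself should be easy, and it expected the short tether through the oxygen and the methylene to add some cost. The forecaster judged that the neighbouring hydroxyl group and the other ring substituent should have little direct effect.

Now the geometry. In the reactant the calculation returns a C3-C5 length of 1.32 Å at the path's start. The optimised transition state shows C3-C7 measuring 2.31 Å in the transition state, beside a C3-C5 distance of 1.34 Å in the transition state. The forecast of 2.32 Å for C3-C7 came out 0.01 Å too long. The product shows a C3-C7 distance of 1.51 Å in the path's last minimum and C3-C5 at 1.48 Å at the path's product end.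

That brings us to your question about height. Both geometries and energies were taken from OrbMol v2 (a neural network potential). For the height of the step, barriers count from the starting minimum, as gas-phase electronic energy. Your step has a barrier that comes to 6.0 kcal/mol. The blind forecast of 7.5 kcal/mol for the barrier was 1.5 kcal/mol too high. Its balance overall is a -40.5 kcal/mol reaction energy from one end of the path to the other. The path was followed from a single starting conformer. The potential imitates ωB97M-V in def2-TZVPD.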